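State the barrier of the step below at each available level of theory, and say how far each number lies from the one at the level of the optimisation.

In the reactant, `COC(OC)[C@@H]1C[C@H:7]2[CH:1]=[N:2][C@@H:8]1[N:5]=[N:3]2`, C7 and C8 are the two bridgeheads, and each carries one hydrogen. C7 is bonded to N3, C1 and a methylene carbon. C8 is bonded to N5, N2 and the ring carbon that bears the dimethoxymethyl group, so that group sits next to a reacting atom at one bridgehead only. Three bridges of two atoms each join C7 and C8: C1 with N2, N3 with N5, and the methylene carbon with its substituted neighbour. C1 carries one hydrogen and is double-bonded to N2, and N5 is double-bonded to N3.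

The step as drawn is `COC(OC)[C@@H]1C[C@H:7]2[CH:1]=[N:2][C@@H:8]1[N:5]=[N:3]2>>COC(OC)[C@@H]1C[CH:7]=[CH:1][N:2]=[CH:8]1.[N:3]#[N:5]`.

As drawn, from left to right, this step is a retro-Diels-Alder loss of dinitrogen from the bicyclic adduct of an azine and an alkene.

Reading the two sides against each other, C7-N3 breaks and N5-C8 breaks. C7-C1 rises to a double bond, C8-N2 rises to a double bond, and N2-C1 drops to a single bond. N3 and N5 leave as dinitrogen, with a triple bond between them. A six-membered ring stays behind, and it still holds the dimethoxymethyl group.

The saddle point and the minima on both sides were optimised at B3LYP-D3(BJ)/def2-SVP in the gas phase, and every other level here is a single point on those structures. Two questions are open. How high is the barrier at the level of the optimisation, and what is the reaction energy? What does each other level give for the two quantities?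

Unless something else is named, an energy here is an electronic energy at B3LYP-D3(BJ)/def2-SVP in the gas phase, and a barrier is counted from the reactant at its lowest located minimum. For the saddle point, the calculation finds a 7.7 kcal/mol barrier in electronic energy above the reactant at its lowest located minimum at B3LYP-D3(BJ)/def2-SVP in the gas phase. The whole step comes with a reaction energy of -30.1 kcal/mol in electronic energy between the separate, relaxed molecules of the two sides at B3LYP-D3(BJ)/def2-SVP in the gas phase.

What happens when the basis set changes? The next level is B3LYP-D3(BJ)/6-31G(d), with a 7.6 kcal/mol barrier in electronic energy above the reactant at its lowest located minimum at B3LYP-D3(BJ)/6-31G(d)//B3LYP-D3(BJ)/def2-SVP in the gas phase. The step has a reaction energy of -28.0 kcal/mol in electronic energy between the separate, relaxed molecules of the two sides at B3LYP-D3(BJ)/6-31G(d)//B3LYP-D3(BJ)/def2-SVP in the gas phase. In electronic energy in the gas phase, the change from B3LYP-D3(BJ)/def2-SVP to B3LYP-D3(BJ)/6-31G(d)//B3LYP-D3(BJ)/def2-SVP moves the barrier, counted from the reactant at its lowest located minimum, by 0.1 kcal/mol, which counts as about the same.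

What remains with that basis set once the correction term is gone? The level is now B3LYP/6-31G(d), and it yields a 7.4 kcal/mol barrier in electronic energy above the reactant at its lowest located minimum at B3LYP/6-31G(d)//B3LYP-D3(BJ)/def2-SVP in the gas phase. For the whole step the result is a reaction energy of -33.3 kcal/mol in electronic energy between the separate, relaxed molecules of the two sides at B3LYP/6-31G(d)//B3LYP-D3(BJ)/def2-SVP in the gas phase. In electronic energy in the gas phase, the change from B3LYP-D3(BJ)/def2-SVP to B3LYP/6-31G(d)//B3LYP-D3(BJ)/def2-SVP moves the barrier, counted from the reactant at its lowest located minimum, by 0.3 kcal/mol, which counts as about the same.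

Two other functionals remain, and they share a basis set. What do they give? Taking M06-2X/def2-TZVP, the saddle point stands at a 9.9 kcal/mol barrier in electronic energy above the reactant at its lowest located minimum at M06-2X/def2-TZVP//B3LYP-D3(BJ)/def2-SVP in the gas phase. The step carries a reaction energy of -35.1 kcal/mol in electronic energy between the separate, relaxed molecules of the two sides at M06-2X/def2-TZVP//B3LYP-D3(BJ)/def2-SVP in the gas phase. In electronic energy in the gas phase, the change from B3LYP-D3(BJ)/def2-SVP to M06-2X/def2-TZVP//B3LYP-D3(BJ)/def2-SVP raises the barrier, counted from the reactant at its lowest located minimum, by 2.2 kcal/mol.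

The last level is ωB97M-V/def2-TZVP, which has an 11.3 kcal/mol barrier in electronic energy above the reactant at its lowest located minimum at ωB97M-V/def2-TZVP//B3LYP-D3(BJ)/def2-SVP in the gas phase. Its figure for the step is a reaction energy of -33.1 kcal/mol in electronic energy between the separate, relaxed molecules of the two sides at ωB97M-V/def2-TZVP//B3LYP-D3(BJ)/def2-SVP in the gas phase. In electronic energy in the gas phase, the change from B3LYP-D3(BJ)/def2-SVP to ωB97M-V/def2-TZVP//B3LYP-D3(BJ)/def2-SVP raises the barrier, counted from the reactant at its lowest located minimum, by 3.6 kcal/mol.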